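`[CH2:7]=[CH:8][CH2:1][O:6][C:2]#[N:9]`

Look at the ring of six reacting atoms at the saddle point, C1, C8, C7, N9, C2 and O6, and find them in the reaction as drawn: `[CH2:7]=[CH:8][CH2:1][O:6][C:2]#[N:9]>>[CH2:7]([CH:8]=[CH2:1])[N:9]=[C:2]=[O:6]`. The step drawn here, read from left to right, is a [3,3]-sigmatropic rearrangement of an allylic cyanate or thiocyanate to an isocyanate or isothiocyanate.

What do you have on the left? An allyl group on the oxygen of a cyanate. Take the chain atom by atom. C7 is a methylene end with two hydrogens, double-bonded to C8. C8 carries one hydrogen and a single bond to C1. C1 is the other methylene, also with two hydrogens, and it holds O6. O6 has two single bonds, one to C1 and one to C2. C2 is triple-bonded to N9, and N9 closes the chain. What else sits at these atoms? Nothing: the allyl carbons bear only hydrogens, and the drawing has no formal charge anywhere.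

Which bonds have to change? Mind the labels here: the carbon that holds oxygen is C1 and the carbon that receives nitrogen is C7, so these are two different ends of the allyl part. The N9-C7 bond forms, and the O6-C1 bond breaks. You count one bond formed and one broken; the four other changes are changes of order. C8-C7 drops to a single bond, and C1-C8 rises to a double bond. N9-C2 drops from a triple to a double bond, and C2-O6 rises to a double bond.

And what is new on the right, in `[CH2:1]=[CH:8][CH2:7][N:9]=[C:2]=[O:6]`? The allyl group now stands on nitrogen through C7, C1 is a bare methylene end, and C2 bears two double bonds, as the carbon of an isocyanate group.

Counted from the reactant at its lowest located minimum; in this class one molecule passes through the saddle point; all at B3LYP-D3(BJ)/def2-SVP in the gas phase, the geometries and harmonic frequencies too. Added here is the change in zero-point energy, the energy that a molecule's vibrations keep even at absolute zero. In electronic energy 15.6 kcal/mol, with zero-point energy 14.5 kcal/mol: this reaction's correction comes to -1.1 kcal/mol. In the 168 reactions counted for this class the median correction is -0.9 kcal/mol, four in five from -1.4 kcal/mol to -0.6 kcal/mol. Taking 0.9 kcal/mol off the electronic barrier of each of these reactions gave the one with zero-point energy to within 0.5 kcal/mol in at least four cases in five: the margin to keep. 15.6 kcal/mol less 0.9 kcal/mol leaves 14.7 kcal/mol; computed: 14.5 kcal/mol; the gap, 0.2 kcal/mol, lies inside the margin.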